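`c1[n:6][c:8]([c:9]2c(n(n[cH:7]2)CCN2CCCCC2)n1)-[c:1]1[c:2]2c(cn[cH:5]1)ccc[cH:4]2`

Two fused bicyclic units make up the molecule: an isoquinoline, a six-membered benzene ring fused to a six-membered pyridine ring, and a pyrazolopyrimidine, a five-membered pyrazole ring fused to a six-membered pyrimidine ring. One single bond, C1-C8, joins the pyridine ring of the first unit to the pyrimidine ring of the second: `c1[n:6][c:8]([c:9]2c(n(n[cH:7]2)CCN2CCCCC2)n1)-[c:1]1[c:2]2c(cn[cH:5]1)ccc[cH:4]2`. A pyrazole nitrogen carries a two-carbon chain that ends at the nitrogen of a saturated six-membered piperidine ring, and this chain stands at the end of the pyrazole ring remote from C1-C8. No bond forms or breaks: this is the passage of two joined aromatic rings through a common plane. The turning part is the bond C1-C8, with each bicyclic unit moving as one block about it. The source of both geometries and energies is a neural network potential, OrbMol v2. Of the four atoms beside the axis, C9 belongs to a fused ring, N6 is bare, C2 belongs to a fused ring and C5 bears a hydrogen. Two further named hydrogens lie on the rim: H4 on the benzene carbon bonded to C2, and H7 on the pyrazole carbon bonded to C9. When the two units pass through one plane, which atoms meet on each edge, and how tight is the contact there? What does the passage cost, and do the two end forms lie level? The path is read at three points, named before the turn, at the saddle point and after the turn, and the twist about the axis serves as its measure. In the flat form C2 lines up with N6, and C5 with C9. The twist about C1-C8 goes from about 50° before the turn to 0° in the transition state and to about 45° after the turn. At the transition state the torsion angle C2-C1-C8-C9 comes to 180°. C1-C8 passes from 1.48 Å before the turn to 1.49 Å at the transition state and to 1.48 Å after the turn. The angle C2-C1-C8 goes from 123° before the turn to 125° at the saddle and to 123° after the turn. The potential approximates ωB97M-V/def2-TZVPD. Two contacts mark the edges of the ring pair. Where C2 passes N6, H4···N6 closes to 2.14 Å in the transition structure. On the edge where C5 faces C9, the closest contact at the transition state is H5···H7 at 1.84 Å. Barriers start from the starting form, as gas-phase electronic energy. The passage requires a climb of 5.0 kcal/mol to the saddle point. The path started from one initial conformer. End minus start comes to 0.2 kcal/mol, and the two count as level. A second flat form, C2 beside C9, was left out.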